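`C[c:4]1[o:5][n:7][cH:6][cH:9]1`

Let us start with the bonds. Two ring bonds have to go: C9-C6 breaks and C4-O5 breaks. That cuts the starting heterocycle `C[c:4]1[o:5][n:7][cH:6][cH:9]1` into two fragments. One fragment keeps the methyl group on C4 and holds C9 beside it, giving `C[C:4]#[CH:9]`. The other fragment is the chain of C6, N7 and O5, drawn as `[N+:7]([O-:5])#[CH:6]`, with a formal positive charge on N7 and a formal negative charge on O5. Between C4 and C9 the drawing of the product shows a triple bond, and the same holds between C6 and N7. At the saddle point the reacting atoms form a ring of five atoms: C4, O5, N7, C6 and C9.

We have one set of optimised structures for this step, the saddle point and the minima on both sides of it, and every other level is a single point on those structures. Before we write any energy on the board, the convention: energies are given in electronic energy at B3LYP-D3(BJ)/def2-SVP in the gas phase, unless something else is named, and a barrier is counted from the minimum at the reactant end of the path.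

So what do we want to know? How high is the climb out of the ring at the level that found the structures? How much does that number move when we change the functional and the basis set? And what does the dispersion term contribute?

We begin at the geometry's own level, where the calculation gives a barrier of 94.4 kcal/mol in electronic energy above the minimum at the reactant end of the path at B3LYP-D3(BJ)/def2-SVP in the gas phase. Across the step it gives a reaction energy of 79.5 kcal/mol in electronic energy between the minima at the two ends of the path at B3LYP-D3(BJ)/def2-SVP in the gas phase.

Next we stay with the same functional and the same basis set. The calculation then gives a barrier of 94.4 kcal/mol in electronic energy above the minimum at the reactant end of the path at B3LYP/def2-SVP//B3LYP-D3(BJ)/def2-SVP in the gas phase. On the correction itself, at B3LYP-D3(BJ)/def2-SVP, in electronic energy, the D3(BJ) dispersion term moves the barrier, counted from the minimum at the reactant end of the path, by 0.1 kcal/mol, which counts as about the same.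

Now the next functional, with its own basis set. Here the calculation gives a barrier of 99.8 kcal/mol in electronic energy above the minimum at the reactant end of the path at M06-2X/def2-TZVP//B3LYP-D3(BJ)/def2-SVP in the gas phase. Put against our starting number, going from B3LYP-D3(BJ)/def2-SVP to M06-2X/def2-TZVP//B3LYP-D3(BJ)/def2-SVP, in electronic energy in the gas phase, raises the barrier, counted from the minimum at the reactant end of the path, by 5.4 kcal/mol. For the step as a whole the calculation gives a reaction energy of 79.7 kcal/mol in electronic energy between the minima at the two ends of the path at M06-2X/def2-TZVP//B3LYP-D3(BJ)/def2-SVP in the gas phase.

Then the remaining functional on our list. The calculation gives a barrier of 101.4 kcal/mol in electronic energy above the minimum at the reactant end of the path at ωB97M-V/def2-TZVP//B3LYP-D3(BJ)/def2-SVP in the gas phase, and for the whole step a reaction energy of 83.3 kcal/mol in electronic energy between the minima at the two ends of the path at ωB97M-V/def2-TZVP//B3LYP-D3(BJ)/def2-SVP in the gas phase. Against the geometry's own level, going from B3LYP-D3(BJ)/def2-SVP to ωB97M-V/def2-TZVP//B3LYP-D3(BJ)/def2-SVP, in electronic energy in the gas phase, raises the barrier, counted from the minimum at the reactant end of the path, by 7.1 kcal/mol.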